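Here is the step, `CC[C:4](/[CH:8]=[N:7]/c1cc(F)cc(F)c1)=[N+:6]=[N-:5]>>CC[c:4]1[cH:8][n:7](-c2cc(F)cc(F)c2)[n:5][n:6]1`: how high is its barrier, and what does its transition state look like?

The forecaster thought that the driving force should be large because a delocalized ring would form from an open-chain diazo compound. That first impression shaped the rest of its reasoning, and we will come back to it. Before we do, let us read the drawing slowly, atom by atom. C4 carries the ethyl group and is bonded to C8 and to N6. N6 carries the formal positive charge and N5, at the end of the chain, the formal negative charge. C8 bears one hydrogen and is double-bonded to N7, and N7 carries the difluorophenyl group. The product has one five-membered ring, and the difluorophenyl group stands on one of its nitrogens. The bond that forms is N7-N5.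

As drawn, from left to right, this step is a ring closure of an alpha-diazoimine to a 1,2,3-triazole.

Now back to the forecaster, who worked from these structures alone. It reasoned that N7 would act as the nucleophilic end, while N5 should be electrophilic enough to accept it. The forecaster argued that the difluorophenyl group should make N7 somewhat less nucleophilic and should raise the barrier modestly. It expected the main cost to be the bending that brings N5 towards N7. The forecaster reasoned that these two costs would set the height of the barrier. It expected an early transition state because the closure should be strongly exothermic. The forming bond should still be long at that point, and the geometry should resemble a bent diazo imine rather than the ring.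

With that reasoning laid out, we can go through the calculation one item at a time, starting with the energy. First, a word on the convention: energies are given in electronic energy at ωB97M-V/def2-TZVP//B3LYP-D3(BJ)/def2-SVP in the gas phase and a barrier is counted from the minimum at the reactant end of the path, unless something else is named. Going from the open chain to the top of the path, the closure passes over a barrier of 9.3 kcal/mol above the minimum at the reactant end of the path, in electronic energy at ωB97M-V/def2-TZVP//B3LYP-D3(BJ)/def2-SVP in the gas phase. The blind forecast of 12.0 kcal/mol for the barrier in electronic energy above the minimum at the reactant end of the path at ωB97M-V/def2-TZVP//B3LYP-D3(BJ)/def2-SVP in the gas phase was 2.7 kcal/mol too high. For the step as a whole there is a reaction energy that comes to -24.0 kcal/mol between the minima at the two ends of the path, in electronic energy at ωB97M-V/def2-TZVP//B3LYP-D3(BJ)/def2-SVP in the gas phase.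

Next, take the geometry of the new bond. The finished ring carries N7-N5 at 1.35 Å at the product end of the path. The optimised saddle point has N7-N5 at 2.28 Å at the transition state. The forecast of 2.05 Å for N7-N5 was 0.23 Å too short.

That leaves your second question, the look of the transition state, and for it we need the bonds one by one. One more convention comes in here: by bond order is meant the Wiberg bond order in the IAO basis, by charge the IAO charge, at B3LYP-D3(BJ)/def2-SVP. The new bond appears as N7-N5 with a bond order of 0.30 at the transition state. Along the rest of the ring atoms, the same structure has N7-C8 with a bond order of 1.62, C8-C4 with a bond order of 1.25 and N6-N5 with a bond order of 2.23. Measured against its two ends, N7-N5 has made 20% of its change in bond order. The blind forecast that the transition state would be early holds: the saddle point is early.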